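I begin with the drawing: `CC(=C/C(=O)O)/C=C/[C@]1([OH:9])[C@@]2(C)CO[C@]1(C)C[C@@H](O)C2.Cn1cc[n+:6]([C:8](C)=O)c1.CC(C)C(=O)[O-:7]>>CC(=C/C(=O)O)/C=C/[C@]1([O:9][C:8](C)=O)[C@@]2(C)CO[C@]1(C)C[C@@H](O)C2.CC(C)C(=O)[OH:7].Cn1cc[n:6]c1`. The substrate bears O9, with H9 on it, at a ring carbon that also carries the dienyl chain. The acetyl methylimidazolium has its acetyl carbon C8 bonded to the ring nitrogen N6, and it carries the positive charge. The isobutyrate carries the negative charge on O7. O9-C8 forms and H9-O7 forms. C8-N6 breaks and O9-H9 breaks.

The step is an acyl transfer from an acyl imidazolium ion to an alcohol, with a carboxylate taking the proton.

I give the forecast next. The forecaster was shown the structures, the changing bonds, the method and what was asked, but no number. The forecaster judged the acetyl group strongly electrophilic. The forecaster reasoned that a neutral azole as leaving group would favour a low barrier. Two things should oppose this. The forecaster thought a tertiary oxygen flanked by quaternary ring carbons and a dienyl chain would reach C8 with difficulty. The forecaster pictured the reactants in the gas phase as a tight ion pair. Much of that stabilisation would have to be given up or reorganised as the charges were neutralised. The forecaster judged the balance of these factors and guessed a single figure for the barrier.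

The proton came next in that reasoning. The forecaster reasoned that the alcohol alone was a weaker acid than the carboxylic acid formed. O7 should take H9 only once O9 had begun bonding to C8. Positive charge on O9 would then make H9 much more acidic. Hence the forecaster pictured a transition state with the proton past its midpoint and closer to O7. The forecaster guessed one length for H9-O7 and a stretched length for O9-H9.

I leave the forecast there and turn to the calculation.

Both energies and geometries are those of a neural network potential, OrbMol v2. The potential was fitted to ωB97M-V with def2-TZVPD. The electronic energies were corrected by a small network trained on related steps at the potential's target DFT level. Gas-phase electronic energy is meant, measured from the minimum on the reactant side; at the start of the path the molecules form one complex.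

I want the height of the step. It comes out with a barrier of 14.1 kcal/mol. The blind guess of 16.0 kcal/mol for the barrier lay 1.9 kcal/mol too high. For the whole step I note a -20.5 kcal/mol reaction energy from one end of the path to the other, where the products lie together as one complex. The start is one located arrangement of the partners, in one conformer, which need not be the lowest.

I go to the geometry now. GFN2-xTB supplied the Wiberg bond orders. I take the carbon-nitrogen bond: C8-N6 at 1.45 Å at the path's reactant end and C8-N6 at 1.52 Å in the transition state. For the new carbon-oxygen bond I note an O9-C8 length of 1.93 Å in the transition structure and O9-C8 at 1.35 Å at the path's end. I write down a bond order of 0.37 for O9-C8 in the transition state and a bond order of 0.82 for C8-N6.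

The proton is my final question. Its two bonds show O9-H9 at 1.00 Å at the path's start and H9-O7 at 1.01 Å at the product end of the path. I set down a bond order of 0.60 for H9-O7 in the transition structure and a bond order of 0.23 for O9-H9. For H9-O7 I read H9-O7 at 1.09 Å in the transition state; the guess of 1.12 Å for H9-O7 ended up 0.03 Å too long. Now O9-H9: I read O9-H9 at 1.38 Å in the transition state, and the forecast of 1.33 Å for O9-H9 lay 0.05 Å too short. The electronic energies include no zero-point energy, and a hydrogen moves in this step. The drawing leaves out a hydrogen bond from the former H9 to N6, present at the end. The path ends with the imidazole off the carbon, and a shallow adduct in between cannot be ruled out at the reference level.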